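Notes to self, amine borane plus carbonyl compound. The amine borane is `[BH3-:8][NH3+:3]`: B8 and N3 are joined, boron carries three hydrogens and nitrogen carries three, with a formal minus on boron and a formal plus on nitrogen. Two of these hydrogens matter, named for the atoms they start on: H8 on B8 and H3 on N3. The carbonyl compound is `C[C:6](CC(F)(F)F)=[O:4]`: C6 is the carbonyl carbon, doubly bonded to O4, and its other two neighbours are a methyl group and a methylene that bears the trifluoromethyl group. As drawn, neither C6 nor O4 carries a hydrogen.

The step drawn here, read from left to right, is a transfer of two hydrogens from an amine borane to a carbonyl group.

On the right of the arrow stand `[BH2:8][NH2:3]` and `C[C@H:6](CC(F)(F)F)[OH:4]`. B8 and N3 are still joined, now with two hydrogens on each. C6 then carries the methyl group, the methylene, the former H8 and O4, and the former H3 sits on O4. Reading the bonds off the drawings: H8-C6 forms and H3-O4 forms; H3-N3 breaks and B8-H8 breaks; C6-O4 drops to a single bond. Both hydrogens start on neighbouring atoms and both finish on neighbouring atoms, one pair being boron and nitrogen, the other carbon and oxygen.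

That leaves a few things open. Where along the path does the transition state lie? How high is it? And do the bonds change together or one after the other, above all the two bonds at H3?

Bookkeeping for everything below: barriers are counted from the complex of the two partners; unless something else is named they are given in electronic energy, in the gas phase, at B3LYP-D3(BJ)/def2-SVP. Also, the bond orders are of Wiberg's kind, in the IAO basis.

Take a point on the way up and look at four bonds at once, the two that form and the two that break. At 25% of the stretch of the path in which the bonds change the electronic energy at B3LYP-D3(BJ)/def2-SVP in the gas phase is 9.5 kcal/mol above the complex of the two partners, with H3-O4 at 1.55 Å (bond order 0.15), H8-C6 at 1.67 Å (0.18), H3-N3 at 1.06 Å (0.74), B8-H8 at 1.25 Å (0.75).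

Next thing to look at: where the top of the barrier stands within the changes in these bonds. The transition state lies at 40% of the stretch of the path in which the bonds change, and judged by how far the bond changes have come, the transition state is early. How high is that top? The calculation finds a barrier in electronic energy above the complex of the two partners at B3LYP-D3(BJ)/def2-SVP in the gas phase that comes to 12.0 kcal/mol. Next to it stands a barrier in electronic energy above the complex of the two partners at ωB97M-V/def2-TZVP//B3LYP-D3(BJ)/def2-SVP in the gas phase that comes to 16.1 kcal/mol.

Now the sequence of the changes, for the path as a whole. Along the path the bonds change in one stage. Then the two bonds at H3, the one forming and the one breaking. Along the path H3-O4 and H3-N3 change together. The marks for this pair: H3-O4 is half changed at 45% of the stretch of the path in which the bonds change, and H3-N3 is half changed at 46% of that stretch. The pair at H8 has its own marks: B8-H8 is half changed at 40% of that stretch, and H8-C6 is half changed at 41% of that stretch.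

How do the bond leaving boron and the two bonds at H3 compare at the transition state? At the transition state, B8-H8 is further along than H3-O4. At the transition state, B8-H8 is further along than H3-N3.

One more look at the same four bonds, this time at the far edge of the stretch.

At 100% of the stretch of the path in which the bonds change the electronic energy at B3LYP-D3(BJ)/def2-SVP in the gas phase is 8.6 kcal/mol below the complex of the two partners, with H3-O4 at 0.97 Å (bond order 0.80), H8-C6 at 1.11 Å (0.87), H3-N3 at 1.95 Å (0.07), B8-H8 at 1.89 Å (0.07). At 100% of that stretch the path is not yet at its end: the energy there lies 7.3 kcal/mol above the minimum at the product end of the path. The calculation gives a -15.9 kcal/mol reaction energy in electronic energy between the minima at the two ends of the path at B3LYP-D3(BJ)/def2-SVP in the gas phase.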